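`C[N-:2][N+:7]#[C:1]C1CCC1.N#CC[N:4]=[CH2:8]`

Trust the drawing and nothing beyond it. On one side, N2 carries a formal negative charge and a methyl group; N7, its neighbour, carries a formal positive charge and a triple bond to C1; C1 bears a cyclobutyl ring of four carbons. On the other side, N4 bears a cyanomethyl group and a double bond to C8, a methylene end with two hydrogens. Written out, the reaction is `C[N-:2][N+:7]#[C:1]C1CCC1.N#CC[N:4]=[CH2:8]>>C[N:2]1[N:7]=[C:1](C2CCC2)[N:4](CC#N)[CH2:8]1`. The step drawn here, read from left to right, is a 1,3-dipolar cycloaddition of a nitrile imine to an imine.

Two bonds form, C1-N4 and N2-C8. The atoms N2, N7, C1, N4 and C8 then stand in a ring of five. N4-C8 drops to a single bond. C1-N7 is drawn triple on the left and double on the right. The methyl group stays on N2, the cyclobutyl ring on C1 and the cyanomethyl group on N4, and the drawing changes no bond of the cyano group. That much needs no calculation; the energies and the bond orders do, and they need terms. Energies are given in electronic energy at B3LYP-D3(BJ)/def2-SVP in the gas phase and a barrier is counted from the complex of the two partners, unless something else is named. By bond order is meant the Wiberg bond order in the IAO basis, by charge the IAO charge.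

A drawing fixes no position on the path. Where, along the stretch in which C1-N4 and N2-C8 change, does the transition state lie? The transition state is reached at 41% of the stretch of the path in which the bonds change. At that point, what separates C1 from N4 and N2 from C8, and what has the climb cost? The point at 41% of the stretch of the path in which the bonds change has an electronic energy at B3LYP-D3(BJ)/def2-SVP in the gas phase of 8.1 kcal/mol above the complex of the two partners, with 2.34 Å for C1-N4 (bond order 0.20), 2.20 Å for N2-C8 (0.29). How high is the barrier, then, and what does a second level make of it? The calculation gives a barrier of 8.1 kcal/mol at B3LYP-D3(BJ)/def2-SVP in the gas phase, in electronic energy, above the complex of the two partners, and beside it stands a barrier of 10.1 kcal/mol at ωB97M-V/def2-TZVP//B3LYP-D3(BJ)/def2-SVP in the gas phase, in electronic energy, above the complex of the two partners.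

Does the average over the two forming bonds make this transition state early or late? The two forming bonds have made 23% of their change in bond order at the transition state, on average: by that measure (under 40% early, over 60% late) it is early; where it lies on the way, in per cent of the stretch, is another measure. Along the path the bonds change in one stage.

Take C1-N4 and N2-C8 once more, on the far side of the transition state: what lengths and what bond orders stand there? The point at 75% of the stretch of the path in which the bonds change has an electronic energy at B3LYP-D3(BJ)/def2-SVP in the gas phase of 14.4 kcal/mol below the complex of the two partners, with 1.87 Å for C1-N4 (bond order 0.71), 1.72 Å for N2-C8 (0.80). The point at 75% of that stretch is not the path's end: its energy stands 39.2 kcal/mol above the minimum at the product end of the path. For the step as drawn, the calculation finds a reaction energy of -53.6 kcal/mol at B3LYP-D3(BJ)/def2-SVP in the gas phase, in electronic energy, between the minima at the two ends of the path.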